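`O=C[C@@H:9]1[CH:2]=[N:1][CH2:8]1>>O=C/[CH:9]=[CH:2]\[N:1]=[CH2:8]` is the formyl member, `CCOC(=O)[C@H:9]1[CH:2]=[N:1][CH2:8]1>>CCOC(=O)/[CH:9]=[CH:2]\[N:1]=[CH2:8]` the ethoxycarbonyl member. One class holds both reactions shown: taken from left to right as drawn, either one is a four-electron ring opening of a 1-azetine.

The single change between the two reactions is the group on C9: a formyl group in the formyl member, an ethoxycarbonyl group in the ethoxycarbonyl member. The left-hand side of each reaction is a four-membered ring of three carbon atoms and one nitrogen atom. In it, C2 and N1 are joined by a double bond, and C8 is a methylene carbon bonded to N1 and C9. The right-hand side is an open chain with its atoms in the sequence C9, C2, N1, C8. C9-C8 breaks, and the ring is gone. C9-C2 rises to a double bond, N1-C8 rises to a double bond, and C2-N1 drops to a single bond. The changed group stands directly on C9, an atom whose bonds change: a ring carbon on the left-hand side, the end carbon of the chain on the right-hand side.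

The same structures, those optimised at B3LYP-D3(BJ)/def2-SVP, are used at both levels; a reaction energy is, for both members, the difference between the reactant and the product, each at its lowest located minimum, left-hand side subtracted from right-hand side; lower means more negative or less positive, and a lower member is named only where the two differ by more than 1.0 kcal/mol; only the level changes; the reaction energies stay electronic and in the gas phase. At B3LYP/def2-SVP the formyl member shows a reaction energy of -11.7 kcal/mol, the ethoxycarbonyl member one of -9.8 kcal/mol: the formyl member is lower in reaction energy by 1.9 kcal/mol. At B3LYP-D3(BJ)/def2-SVP the reaction energy of the formyl member is -11.9 kcal/mol and that of the ethoxycarbonyl member -10.1 kcal/mol; the formyl member's reaction energy is the lower of the two, by 1.8 kcal/mol. Subtracting the formyl member's reaction energy from the ethoxycarbonyl member's gives the energy of a formal exchange: the ethoxycarbonyl member's reaction forwards, the formyl member's backwards. Putting B3LYP-D3(BJ)/def2-SVP in place of B3LYP/def2-SVP shifts the formyl member's reaction energy by -0.2 kcal/mol and the ethoxycarbonyl member's by -0.3 kcal/mol; that takes the difference from +1.9 kcal/mol to +1.8 kcal/mol: a change of 0.1 kcal/mol. For 399 pairs from 336 reactions of the class, the median sizes are 1.0 kcal/mol for the shift of a reaction energy and 0.3 kcal/mol for the change of a difference; in eight pairs out of ten the change stays at 0.7 kcal/mol or less; a lower member is named at B3LYP/def2-SVP in 312 pairs; at B3LYP-D3(BJ)/def2-SVP that member stays lower in 297, gives way in 1, and the call is too close in 14; that count includes this pair. For one more pair from the class, the difference at B3LYP/def2-SVP is kept as the estimate at B3LYP-D3(BJ)/def2-SVP, with 0.7 kcal/mol either way covering eight cases out of ten; of the 312 ranked pairs the ranking survives in 297; single reaction energies are shifted at least twice as much, 1.0 kcal/mol against 0.3 kcal/mol in the median; whether either level is right in itself, these counts do not say. Held against that rule, this pair's difference changes by 0.1 kcal/mol, within the rule's 0.7 kcal/mol; the formyl member stays the lower member, at B3LYP/def2-SVP and at B3LYP-D3(BJ)/def2-SVP.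

How often such an estimate holds was counted on some computed cases of the class; for further cases it may hold less often.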